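`O=C(C1CCC1)[N:8]1[CH:2]=[CH:9][CH2:4]1`

Student: When someone quotes "the barrier" for a reaction, which number do they mean, and can one step have several?

Tutor: It can, so let us take one step and work through it slowly, beginning with what the drawing tells us. The nitrogen N8 carries an acyl group, a carbonyl whose carbon is joined to a cyclobutane ring. N8 is also bonded to two ring carbons: C2, which bears one hydrogen and is double-bonded to C9, and C4, a methylene carbon attached to C9. Here is the step as drawn: `O=C(C1CCC1)[N:8]1[CH:2]=[CH:9][CH2:4]1>>O=C(C1CCC1)/[N:8]=[CH:2]/[CH:9]=[CH2:4]`. The reactant holds two four-membered rings, and the product holds one.

As drawn, from left to right, this step is a ring opening of N-acyl-2-azetines to N-acyl-1-azadienes.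

Compare the two sides and the changes can be read directly. N8-C4 breaks. N8-C2 rises to a double bond, C9-C4 rises to a double bond, and C2-C9 drops to a single bond.

Now the questions that your own question opens up. How high is the saddle point on the way to this product? From which point do we count? What becomes of the number when the geometries stay and the level changes? Does it move once a medium surrounds the molecule?

What follows is electronic energy at ωB97M-V/def2-TZVP on geometries from B3LYP-D3(BJ)/def2-SVP in the gas phase, with each barrier counted from the reactant at its lowest located minimum, wherever nothing else is named.

On that convention, the step has a barrier that comes to 37.1 kcal/mol in electronic energy above the reactant at its lowest located minimum at ωB97M-V/def2-TZVP//B3LYP-D3(BJ)/def2-SVP in the gas phase.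

Next, the starting point of the count. A path has a minimum at its reactant end, and that minimum is a starting point of its own. Counted from there, the step has a barrier that comes to 37.0 kcal/mol in electronic energy above the minimum at the reactant end of the path at ωB97M-V/def2-TZVP//B3LYP-D3(BJ)/def2-SVP in the gas phase.

Now keep the structures and change the level. On the geometries optimised at B3LYP-D3(BJ)/def2-SVP, the saddle point's and those of the minima on both sides, the barrier in electronic energy above the reactant at its lowest located minimum in the gas phase comes to 35.7 kcal/mol at B3LYP-D3(BJ)/def2-SVP, 40.3 kcal/mol at PBE0-D3(BJ)/def2-SVP, 37.6 kcal/mol at PBE0-D3(BJ)/def2-TZVP, 38.7 kcal/mol at ωB97X-D/def2-TZVP and 37.1 kcal/mol at ωB97M-V/def2-TZVP.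

Each of these values can also be set against the level that produced the geometries, so take the comparisons one at a time. Going from B3LYP-D3(BJ)/def2-SVP to PBE0-D3(BJ)/def2-SVP//B3LYP-D3(BJ)/def2-SVP, in electronic energy in the gas phase, raises the barrier, counted from the reactant at its lowest located minimum, by 4.6 kcal/mol.

The second comparison adds a change of basis set: going from B3LYP-D3(BJ)/def2-SVP to PBE0-D3(BJ)/def2-TZVP//B3LYP-D3(BJ)/def2-SVP, in electronic energy in the gas phase, raises the barrier, counted from the reactant at its lowest located minimum, by 1.9 kcal/mol.

The third brings in another functional: going from B3LYP-D3(BJ)/def2-SVP to ωB97X-D/def2-TZVP//B3LYP-D3(BJ)/def2-SVP, in electronic energy in the gas phase, raises the barrier, counted from the reactant at its lowest located minimum, by 3.0 kcal/mol.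

The medium comes last, with two solvents and two continuum models for each. In the first solvent, the barrier, counted from the reactant at its lowest located minimum, moves by 0.4 kcal/mol on the way from the gas phase into a conductor-like polarizable continuum model of acetonitrile, at B3LYP-D3(BJ)/def2-SVP, in electronic energy: the two values count as about the same.

Under the other model of that solvent, the barrier, counted from the reactant at its lowest located minimum, moves by 0.2 kcal/mol on the way from the gas phase into the SMD (solvation model based on density) continuum model of acetonitrile, at B3LYP-D3(BJ)/def2-SVP, in electronic energy: the two values count as about the same.

Turning to the second solvent, the barrier, counted from the reactant at its lowest located minimum, moves by 0.3 kcal/mol on the way from the gas phase into a conductor-like polarizable continuum model of toluene, at B3LYP-D3(BJ)/def2-SVP, in electronic energy: the two values count as about the same.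

Under its other model, the barrier, counted from the reactant at its lowest located minimum, moves by 0.7 kcal/mol on the way from the gas phase into the SMD (solvation model based on density) continuum model of toluene, at B3LYP-D3(BJ)/def2-SVP, in electronic energy: the two values count as about the same.

That leaves the place where the step leads.

The path has a reaction energy of -10.2 kcal/mol in electronic energy between the minima at the two ends of the path at B3LYP-D3(BJ)/def2-SVP in the gas phase.

The step has a reaction energy of -9.6 kcal/mol in electronic energy between the minima at the two ends of the path at ωB97M-V/def2-TZVP//B3LYP-D3(BJ)/def2-SVP in the gas phase.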